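Read from the structures as drawn, the reactant `Cc1ccc(C[CH2:7][C:3](=O)[CH:5]=[N+:2]=[N-:8])cc1` bears a carbonyl group and a diazo group on neighbouring carbons. C3 is the carbonyl carbon, and its three neighbours are the oxygen, C5 and C7. C5 carries one hydrogen and the diazo nitrogens, with N2 bonded to C5 and N8 at the end of the chain; the drawing places a positive formal charge on N2 and a negative one on N8. C7 is a methylene carbon with two hydrogens. Its other neighbour is a second, unlabelled methylene carbon, and that carbon is attached to a benzene ring with a methyl group para to the chain. One methylene carbon therefore stands between the ring and C7. The oxygen on C3 and the two diazo nitrogens are the sole heteroatoms of the reactant. The reaction as drawn is `Cc1ccc(C[CH2:7][C:3](=O)[CH:5]=[N+:2]=[N-:8])cc1>>Cc1ccc(C[CH2:7][CH:5]=[C:3]=O)cc1.[N:2]#[N:8]`. As drawn, from left to right, this step is a Wolff rearrangement.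

The products are the ketene `Cc1ccc(C[CH2:7][CH:5]=[C:3]=O)cc1` and dinitrogen `[N:2]#[N:8]`. Between the two sides, C7 changes its partner: C7-C3 breaks and C7-C5 forms, so the carbon chain that stood on the carbonyl carbon ends up on the neighbouring carbon. C7 and C5 are both bonded to C3 in the reactant, so the new bond joins two atoms that already share a neighbour. C5-N2 breaks as well, and N2 leaves with N8 as one molecule. That makes two bonds that break and one that forms, all three in the same step as drawn. Two further bonds change their order. C3-C5 rises to a double bond from the single bond of the reactant. N2-N8 goes from the double bond drawn in the reactant to the triple bond of dinitrogen. C5 holds three neighbours on both sides, with C7 in the place of N2, and its hydrogen stays. C3 goes from three neighbours to two, the oxygen and C5, and keeps its bond to the oxygen. Both products are drawn without formal charges. The unlabelled methylene carbon, the benzene ring and its methyl group come through unchanged, and they stand on C7, which is bonded to C5 in the ketene.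

At B3LYP-D3(BJ)/def2-SVP in the gas phase: electronic energies, counted from the minimum at the reactant end of the path; a bond's progress is the share made of its change in Wiberg bond order between the path's two ends. This step's barrier is 43.0 kcal/mol and its reaction energy -21.7 kcal/mol. The saddle point has C7-C5 at 2.23 Å (bond order 0.17), C7-C3 at 1.59 Å (bond order 0.81) and C5-N2 at 2.19 Å (bond order 0.22). 39%: so far, on the mean, the three forming and breaking bonds have come at the saddle point; over 90 steps of the class, computed alike, the median is 40%, and the middle eight tenths run from 39% to 41%: this step lies at the lower edge of that span. Up to a reaction energy of -23.2 kcal/mol, their median, these steps make up the more downhill half, with saddle points at a median of 40%; the other half at 40%: in this class the two halves do not part clearly; this step is of the less downhill half. Beside two other classes computed alike, from the most downhill on, each with its median reaction energy and the median of how far the bonds have come at its saddle points: 405 steps of the kind a 1,3-dipolar cycloaddition of a sulfine (a thiocarbonyl oxide) to an alkyne: -57.5 kcal/mol, 30%; this step's own class, 90 steps: -23.2 kcal/mol, 40%; 45 steps of the kind a loss of dihydrogen from a cyclohexa-1,4-diene to an arene: -3.4 kcal/mol, 47%. With the geometries unchanged, a better level, ωB97M-V/def2-TZVP, gives this step a barrier of 32.6 kcal/mol and a reaction energy of -31.9 kcal/mol. At ωB97M-V/def2-TZVP the median reaction energy for this step's class would be about -33 kcal/mol in place of -23.2 kcal/mol. At ωB97M-V/def2-TZVP the median reaction energy for the 1,3-dipolar cycloaddition of a sulfine to an alkyne would be about -50 kcal/mol in place of -57.5 kcal/mol.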